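`[H]/[N:2]=[CH:1]/[CH:8]=[C:9](N)N`

The bonds that have to be made and reduced in order all lie among the labelled atoms C1, N2, C8 and C9 of `[H]/[N:2]=[CH:1]/[CH:8]=[C:9](N)N>>N[C:9]1(N)[C@H:8]2[NH:2][C@H:1]21`. A carbon-carbon bond forms, a carbon-nitrogen bond forms, a carbon-carbon double bond becomes a single bond and a carbon-nitrogen double bond becomes a single bond: this step and the other members of its class, steps that start from one molecule, taken from a public data set and computed anew, share this pattern of bonds. Of a structure only the changing bonds, and which of them have an atom in common, decide on membership; 9 non-hydrogen atoms is the largest member's size.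

The reactant `[H]/[N:2]=[CH:1]/[CH:8]=[C:9](N)N` is an open chain of four reacting atoms in the sequence N2, C1, C8, C9. A double bond joins N2 and C1, a single bond joins C1 and C8, and a double bond joins C8 and C9. N2, C1 and C8 each carry one hydrogen, while C9 carries two amino groups and no hydrogen. The new bonds do not join the two ends of the chain. Instead, each end bonds to the atom two places along: C9-C1 forms and C8-N2 forms. C9-C8 drops to a single bond, and C1-N2 drops to a single bond. At the saddle point the reacting atoms form a ring of four atoms. The product `N[C:9]1(N)[C@@H:1]2[NH:2][C@@H:8]21` is an isomer of the reactant, built from two three-membered rings that share C1 and C8: one ring holds C1, C8 and C9, and the other holds C1, C8 and N2. C9 now bears its two amino groups and two ring bonds, N2 bears its hydrogen and two ring bonds, and C1 and C8 each bear one hydrogen and three ring bonds.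

Electronic energies in the gas phase, barriers from the minimum at the reactant end of the path; both levels on geometries from B3LYP-D3(BJ)/def2-SVP. Between M06-2X/def2-TZVP and ωB97M-V/def2-TZVP this step's barrier moves by +0.2 kcal/mol: from 88.0 kcal/mol to 88.2 kcal/mol. Over 91 steps of the class, computed alike, that change has a median of -1.3 kcal/mol; its middle eight tenths run from -2.8 kcal/mol to +0.5 kcal/mol: this step lies inside that span. Here the allowance outweighs the class's median move, -1.3 kcal/mol; for a next step computed alike expect the barrier at ωB97M-V/def2-TZVP within 1.8 kcal/mol of its barrier at M06-2X/def2-TZVP plus the class's median: the sum lay that near in eight of ten or more of the steps counted. For this step the sum of 88.0 kcal/mol and the median is 86.7 kcal/mol; the barrier at ωB97M-V/def2-TZVP is 88.2 kcal/mol, 1.5 kcal/mol away, within the allowance; without the median the distance is 0.2 kcal/mol; on this step the median added makes the miss larger, not smaller. The 91 steps counted include this step.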